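The forecaster could see the drawn reactant and products, the bonds that change, the level and the medium. It could see no number from the calculation: no energy, no distance, no bond order, no charge. As a synthetic chemist I start from the same drawing.

The reactant is `[CH3:7][C@@H:9](C(N)=O)[N+:8](C)(C)[O-:3]`, an amine oxide. N8 carries a formal positive charge, two methyl groups, the oxide oxygen O3 with its formal negative charge, and C9. C9 carries a primary amide group, one hydrogen and the methyl carbon C7. H7 sits on C7 in the reactant and ends on O3 in the product. So H7-O3 forms, H7-C7 breaks, C9-N8 breaks, and C7-C9 rises to a double bond. One fragment leaves as dimethylhydroxylamine, and the other is an unsaturated amide with a methylene end.

The forecaster pictured one concerted stroke, with O3 reaching back for H7 while C9-N8 would loosen. It reasoned that the amide on C9 would conjugate with the forming double bond and that this would ease the barrier. It argued that the oxide oxygen would be a strong internal base and that the hydrogen transfer should be comfortable. It judged that the hydrogen would have to come from an unactivated methyl and that the carbon-nitrogen bond would be a strong one to break. The forecaster concluded that these two features would pull the barrier up again.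

For the transition state, the forecaster expected a fairly synchronous change. It expected C9-N8 to be stretched past its normal length and still unbroken. It expected H7-C7 to be roughly midway through its transfer. From this picture, the transition state should lie centrally between reactant and products.

Now the height of the step. Unless something else is named, an energy here is an electronic energy at ωB97M-V/def2-TZVP on geometries from B3LYP-D3(BJ)/def2-SVP in the gas phase, and a barrier is counted from the reactant at its lowest located minimum. The calculation gives a barrier of 31.5 kcal/mol in electronic energy above the reactant at its lowest located minimum at ωB97M-V/def2-TZVP//B3LYP-D3(BJ)/def2-SVP in the gas phase. The blind forecast of 25.0 kcal/mol for the barrier in electronic energy above the reactant at its lowest located minimum at ωB97M-V/def2-TZVP//B3LYP-D3(BJ)/def2-SVP in the gas phase came out 6.5 kcal/mol too low. The step as a whole carries a reaction energy of 13.6 kcal/mol in electronic energy between the separate, relaxed molecules of the two sides at ωB97M-V/def2-TZVP//B3LYP-D3(BJ)/def2-SVP in the gas phase.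

Next comes the geometry, one changing bond at a time. Here the amide carbonyl group is s-trans to the forming C7-C9 double bond, and the optimised structure has an angle H7-C7-C9-N8 of -4° at the transition state. The bond that gives up the hydrogen appears with H7-C7 measuring 1.10 Å at the reactant end of the path and H7-C7 measuring 1.33 Å at the transition state. The forecast of 1.35 Å for H7-C7 came out 0.02 Å too long, which counts as a hit. On the oxygen side, the path has H7-O3 measuring 1.28 Å and H7-O3 measuring 0.98 Å at the product end of the path. The bond to the leaving nitrogen appears with C9-N8 measuring 1.58 Å at the reactant end of the path and C9-N8 measuring 2.16 Å at the transition state. The forecast of 2.05 Å for C9-N8 came out 0.11 Å too short, which counts as a hit.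

Distances are only part of what a chemist wants to know about a saddle point, so electrons come next. The bond orders are of Wiberg's kind, in the IAO basis and the charges are IAO charges, at B3LYP-D3(BJ)/def2-SVP. The oxide end of the molecule has -0.70 e on O3 at the reactant end of the path and -0.46 e on O3 at the transition state. The nitrogen beside it has 0.29 e on N8 at the reactant end of the path and 0.13 e on N8 at the transition state. The migrating hydrogen has 0.19 e on H7 at the reactant end of the path and 0.24 e on H7 at the transition state. The carbon that gives it up has -0.40 e on C7 at the reactant end of the path and -0.43 e on C7 at the transition state, and its neighbour has -0.07 e on C9 at the reactant end of the path and -0.13 e on C9 at the transition state.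

The bonds themselves can be counted the same way. The saddle point has H7-C7 with a bond order of 0.48, H7-O3 with a bond order of 0.41 and C9-N8 with a bond order of 0.35. The carbon pair that ends up doubly bonded has C7-C9 with a bond order of 1.35. The bond order of H7-C7 at the transition state, 0.48, is larger than that of C9-N8, 0.35.

Set against the two ends of the step, these bond orders become progress figures. H7-O3 stands at 48% of its change in bond order at the transition state, and H7-C7 stands at 49% of its change in bond order. At the transition state, H7-C7 and H7-O3 are about equally far along. C9-N8 stands at 60% of its change in bond order at the transition state. The three forming and breaking bonds have made 52% of their change in bond order on average. On the look of the saddle point as a whole, the blind forecast that the transition state would be central holds: the saddle point is central.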